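The case is a seven-membered ring that holds a sulfonyl group, and the reaction as drawn reads `C[Si](C)(C)O[C:10]1=[CH:2][CH:8]=[CH:5][CH2:9][S:6](=O)(=O)[CH2:7]1>>C[Si](C)(C)O[C:10](/[CH:2]=[CH:8]\[CH:5]=[CH2:9])=[CH2:7].O=[S:6]=O`. Both carbons bonded to sulfur S6, namely C7 and C9, are methylene groups. C7 is also bonded to C10, which bears the trimethylsilyloxy group and carries the ring double bond to C2. C9 is also bonded to C5, one end of the second ring double bond, C5-C8. Reading the two sides against each other, C9-S6 and C7-S6 break, and sulfur leaves with its two oxygens. In the open chain that remains, C9-C5, C8-C2 and C10-C7 rise to double bonds, while C5-C8 and C2-C10 drop to single bonds. The trimethylsilyloxy group stays on C10.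

As drawn, from left to right, this step is a cheletropic loss of sulfur dioxide from a 2,7-dihydrothiepine 1,1-dioxide to a hexa-1,3,5-triene whose middle double bond is cis along the chain.

How high is the saddle point of this step at the level where its structure was found? How far does that number differ at other levels, and does the reaction energy differ with them? The discussion covers this one saddle point and these four levels. The saddle point and the minima on both sides were optimised at B3LYP-D3(BJ)/def2-SVP in gas phase, and every other level here is a single point on those structures.

Unless something else is named, an energy here is an electronic energy at B3LYP-D3(BJ)/def2-SVP in the gas phase, and a barrier is counted from the reactant at its lowest located minimum. For the step, the calculation finds a barrier in electronic energy above the reactant at its lowest located minimum at B3LYP-D3(BJ)/def2-SVP in the gas phase that comes to 17.3 kcal/mol. The two sides of the reaction are separated by a reaction energy in electronic energy between the separate, relaxed molecules of the two sides at B3LYP-D3(BJ)/def2-SVP in the gas phase that comes to 16.7 kcal/mol.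

Three further levels take up the same structures: M06-2X/6-31G(d) first, then the pair that shares one basis set, PBE0-D3(BJ)/def2-TZVP and ωB97M-V/def2-TZVP.

What does the first of these make of the saddle point? Its single points yield a barrier in electronic energy above the reactant at its lowest located minimum at M06-2X/6-31G(d)//B3LYP-D3(BJ)/def2-SVP in the gas phase that comes to 28.6 kcal/mol. For the two sides of the step there is a reaction energy in electronic energy between the separate, relaxed molecules of the two sides at M06-2X/6-31G(d)//B3LYP-D3(BJ)/def2-SVP in the gas phase that comes to 22.4 kcal/mol. Set against the starting point, in electronic energy in the gas phase, the change from B3LYP-D3(BJ)/def2-SVP to M06-2X/6-31G(d)//B3LYP-D3(BJ)/def2-SVP raises the barrier, counted from the reactant at its lowest located minimum, by 11.3 kcal/mol.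

Now the first of the pair. The saddle point here stands at a barrier in electronic energy above the reactant at its lowest located minimum at PBE0-D3(BJ)/def2-TZVP//B3LYP-D3(BJ)/def2-SVP in the gas phase that comes to 30.2 kcal/mol. The loss of sulfur dioxide carries a reaction energy in electronic energy between the separate, relaxed molecules of the two sides at PBE0-D3(BJ)/def2-TZVP//B3LYP-D3(BJ)/def2-SVP in the gas phase that comes to 29.8 kcal/mol. As a shift, in electronic energy in the gas phase, the change from B3LYP-D3(BJ)/def2-SVP to PBE0-D3(BJ)/def2-TZVP//B3LYP-D3(BJ)/def2-SVP raises the barrier, counted from the reactant at its lowest located minimum, by 12.9 kcal/mol.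

The last level remains. For this saddle point the single points return a barrier in electronic energy above the reactant at its lowest located minimum at ωB97M-V/def2-TZVP//B3LYP-D3(BJ)/def2-SVP in the gas phase that comes to 33.8 kcal/mol. The two sides of the step stand apart by a reaction energy in electronic energy between the separate, relaxed molecules of the two sides at ωB97M-V/def2-TZVP//B3LYP-D3(BJ)/def2-SVP in the gas phase that comes to 22.3 kcal/mol. Finally, in electronic energy in the gas phase, the change from B3LYP-D3(BJ)/def2-SVP to ωB97M-V/def2-TZVP//B3LYP-D3(BJ)/def2-SVP raises the barrier, counted from the reactant at its lowest located minimum, by 16.5 kcal/mol.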